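The question: for the step `CC(C)=C(O)C[C-:5]=[NH2+:6].[H][H]>>CC(C)=C(O)C[CH2:5][NH2:6]`, how high is the barrier, and how far does that number differ from one level of theory to another?

As drawn, C5 carries a formal negative charge and no hydrogen. It is doubly bonded to N6, which carries a formal positive charge and two hydrogens. Next to C5 sits a methylene group, whose other neighbour is a carbon bearing a hydroxyl group; that carbon is doubly bonded to a carbon with two methyl groups. The partner is dihydrogen, with its two atoms named Ha and Hb. In the product, C5 holds both of these hydrogens and N6 is an amino nitrogen. Two bonds form, C5-Ha and C5-Hb; one breaks, Ha-Hb; and C5-N6 drops to a single bond. At the saddle point, three of the four named atoms form a ring, and a bond that changes lies outside it.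

The saddle point and the minima on both sides were optimised at B3LYP-D3(BJ)/def2-SVP, and every other level is a single point on those geometries. Three things are open. What does the dispersion term do to the barrier? What does going to ωB97M-V/def2-TZVP do to it? And how high is the barrier at each level?

Unless something else is named, an energy here is an electronic energy at B3LYP-D3(BJ)/def2-SVP in the gas phase, and a barrier is counted from the separated molecules. In the calculation, at B3LYP-D3(BJ)/def2-SVP, in electronic energy, the D3(BJ) dispersion term lowers the barrier, counted from the separated molecules, by 2.2 kcal/mol. By the calculation, going from B3LYP-D3(BJ)/def2-SVP to ωB97M-V/def2-TZVP//B3LYP-D3(BJ)/def2-SVP, in electronic energy in the gas phase, raises the barrier, counted from the separated molecules, by 8.3 kcal/mol.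

Now for the barriers themselves. As computed, the barrier in electronic energy above the separated molecules in the gas phase, always with the saddle point and the minima on both sides as optimised at B3LYP-D3(BJ)/def2-SVP, comes to 13.3 kcal/mol at B3LYP-D3(BJ)/def2-SVP, 15.5 kcal/mol at B3LYP/def2-SVP and 21.6 kcal/mol at ωB97M-V/def2-TZVP.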